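Problem. The reaction `C[N:6]([C:7](=O)[NH:4]O)[CH3:1]>>C[N:6]=[C:7]=O.O[NH:4][CH3:1]` splits one urea-type molecule into two fragments and hands a methyl group from one nitrogen to the other. How high is the barrier, and what are the lengths of C1-N4, C1-N6 and N4-C7 at the transition state? The convention is this: unless something else is named, an energy here is an electronic energy at B3LYP-D3/TZVP in the gas phase, and a barrier is counted from the reactant as the data set optimised it on its own. Bond orders and charges are ours, at B3LYP-D3(BJ)/def2-SVP on the geometries of the RGD1 data set; the energies are that set's own, at B3LYP-D3/TZVP; the set assigned the saddle point to this reaction with a trained classifier, and it reports no path followed from it at a DFT level.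

Solution. The structures are read as drawn. In the reactant `C[N:6]([C:7](=O)[NH:4]O)[CH3:1]`, the carbonyl carbon C7 carries two nitrogens: N6, which bears two methyl groups, one of them C1, and N4, which bears a hydrogen and a hydroxyl group. In the products `C[N:6]=[C:7]=O` and `O[NH:4][CH3:1]`, C1 is attached to N4, and N4 and C7 belong to different molecules. Three bonds must therefore change as drawn. C1-N4 forms. C1-N6 breaks. N4-C7 breaks. In addition, N6-C7 rises to a double bond. The reacting atoms C1, N6, C7 and N4 form a ring of four atoms at the saddle point, with the methyl carbon placed between the two nitrogens.

The question of the height comes next. The forecaster reasoned that a methyl group has no lone pair and no pi system to support a bridging position. It reasoned that both partial bonds to C1 would be long and weak, and that the cleavage of the amide-like bond would add to the cost. The forecaster thought that the nucleophilic hydroxylamino nitrogen and the stable isocyanate would ease this penalty but would leave it in place. A barrier of the kind usual for thermal alkyl shifts over a four-membered ring was expected. For this case the calculation gives a barrier of 77.3 kcal/mol in electronic energy at B3LYP-D3/TZVP in the gas phase (above the reactant as the data set optimised it on its own). On the barrier: the blind forecast of 62.0 kcal/mol for the barrier in electronic energy at B3LYP-D3/TZVP in the gas phase (above the reactant as the data set optimised it on its own) came out 15.3 kcal/mol too low. The two sides of the reaction differ by a 15.6 kcal/mol reaction energy in electronic energy at B3LYP-D3/TZVP in the gas phase (between the molecules of the two sides, each as the data set optimised it on its own). For the way back the calculation gives a 61.7 kcal/mol reverse barrier in electronic energy at B3LYP-D3/TZVP in the gas phase (above the separate products, each as the data set optimised it on its own).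

The geometry is the second question. The forecaster pictured the methyl group almost evenly placed between the two nitrogens. It reasoned that the forming bond to C1 should be somewhat the longer of the two partial bonds. The calculated saddle point has C1-N4 at 2.10 Å and C1-N6 at 2.20 Å and N4-C7 at 1.49 Å at the transition state. On the forming bond: the forecast of 2.12 Å for C1-N4 came out 0.02 Å too long, which counts as a hit. On the breaking bond to the methyl carbon: the forecast of 2.04 Å for C1-N6 came out 0.16 Å too short. In direct comparison, C1-N6 at the transition state, 2.20 Å, is longer than C1-N4, 2.10 Å. The guess that the forming bond would be the longer of the two did not hold.

How far has each bond changed at the saddle point? For what comes next, the charges are IAO charges and the bond orders are of Wiberg's kind, in the IAO basis, at B3LYP-D3(BJ)/def2-SVP on the data set's geometries. The methyl carbon has a C1-N4 bond order of 0.42 at the transition state and a C1-N6 bond order of 0.39. The ring bonds at the carbonyl carbon show an N4-C7 bond order of 0.85 and an N6-C7 bond order of 1.47. In shares of the whole change, C1-N4 has made 41% of its change in bond order, and C1-N6 has made 61% of its change in bond order. For the third bond, N4-C7 has made 25% of its change in bond order. On the two breaking bonds: at the transition state, N4-C7 is less advanced than C1-N6. On the position of the saddle point between the two sides: the transition state is central, and the three forming and breaking bonds have made 42% of their change in bond order on average at the transition state.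

Answer: a barrier of 77.3 kcal/mol in electronic energy at B3LYP-D3/TZVP in the gas phase (above the reactant as the data set optimised it on its own); C1-N4 at 2.10 Å and C1-N6 at 2.20 Å and N4-C7 at 1.49 Å at the transition state.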